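Look at what sits on the reacting atoms in this step: `[CH:4]#[N+:8][NH-:7].C[C:5](Oc1ccccc1)=[CH2:3]>>C[C@:5]1(Oc2ccccc2)[CH:4]=[N:8][NH:7][CH2:3]1`. C5 carries a methyl group and a phenoxy group, and C3 beside it is a bare methylene end. On the other partner, C4 and N7 each carry one hydrogen. N8 stands between them with the positive formal charge, and N7 has the negative one.

As drawn, from left to right, this step is a 1,3-dipolar cycloaddition of a nitrile imine to an alkene.

Which bonds have to change? C4-C5 and N7-C3 are the new bonds, C5-C3 drops to a single bond, and C4-N8 drops from a triple to a double bond. The product ring as drawn holds five atoms: C4, C5, C3, N7 and N8.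

How far downhill should this go? From the structures one would expect a strongly downhill step. The forecaster reasoned that two new sigma bonds are paid for with one pi bond of the alkene and one pi bond of a high-energy dipole. It expected the lost conjugation between oxygen and the alkene to temper this slightly.

And how high should the barrier be? The forecaster judged the unsubstituted dipole quite reactive, so it expected a low intrinsic barrier. It reasoned that this orientation is the less favourable one, since C4 meets the substituted C5 and the oxygen donor should favour the carbon end of the dipole at C3. So it expected a barrier somewhat above that of a matched addition.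

Now fix the convention: unless something else is named, an energy here is an electronic energy at ωB97M-V/def2-TZVP on geometries from B3LYP-D3(BJ)/def2-SVP in the gas phase and a barrier is counted from the separated molecules. For the saddle point the calculation gives a barrier that comes to 14.0 kcal/mol above the separated molecules, in electronic energy at ωB97M-V/def2-TZVP//B3LYP-D3(BJ)/def2-SVP in the gas phase. The blind forecast of 11.0 kcal/mol for the barrier in electronic energy above the separated molecules at ωB97M-V/def2-TZVP//B3LYP-D3(BJ)/def2-SVP in the gas phase came out 3.0 kcal/mol too low.

You can quote that same saddle point in other kinds of energy. Add zero-point energy and you have a barrier that comes to 15.5 kcal/mol above the separated molecules, in electronic energy with zero-point energy at ωB97M-V/def2-TZVP//B3LYP-D3(BJ)/def2-SVP in the gas phase. Enthalpy comes next, with a barrier that comes to 14.7 kcal/mol above the separated molecules, in enthalpy at ωB97M-V/def2-TZVP//B3LYP-D3(BJ)/def2-SVP in the gas phase.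

What is the free energy of activation? It is the height of the saddle point that enters a rate expression, with the thermal motion of the molecules counted in. Here you find a barrier that comes to 28.2 kcal/mol above the separated molecules, in free energy (harmonic, 1 atm) at ωB97M-V/def2-TZVP//B3LYP-D3(BJ)/def2-SVP in the gas phase. Treating the low modes differently leaves a barrier that comes to 28.1 kcal/mol above the separated molecules, in free energy (low modes after Grimme, 1 atm) at ωB97M-V/def2-TZVP//B3LYP-D3(BJ)/def2-SVP in the gas phase. Changing the standard state instead brings a barrier that comes to 26.3 kcal/mol above the separated molecules, in free energy (harmonic, 1 M) at ωB97M-V/def2-TZVP//B3LYP-D3(BJ)/def2-SVP in the gas phase. Apply both and you have a barrier that comes to 26.2 kcal/mol above the separated molecules, in free energy (low modes after Grimme, 1 M) at ωB97M-V/def2-TZVP//B3LYP-D3(BJ)/def2-SVP in the gas phase.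

What if you keep the geometries and change the level? Keeping the structures of the saddle point and of the minima on both sides as B3LYP-D3(BJ)/def2-SVP gave them, the barrier in electronic energy above the separated molecules in the gas phase is 9.2 kcal/mol at B3LYP-D3(BJ)/def2-SVP, 8.1 kcal/mol at B3LYP-D3(BJ)/6-31G(d), 14.9 kcal/mol at M06-2X/def2-TZVP, 12.8 kcal/mol at ωB97X-D/def2-SVP and 14.0 kcal/mol at ωB97M-V/def2-TZVP. Take the shifts one at a time: going from B3LYP-D3(BJ)/def2-SVP to B3LYP-D3(BJ)/6-31G(d)//B3LYP-D3(BJ)/def2-SVP, in electronic energy in the gas phase, lowers the barrier, counted from the separated molecules, by 1.1 kcal/mol. Likewise, going from B3LYP-D3(BJ)/def2-SVP to M06-2X/def2-TZVP//B3LYP-D3(BJ)/def2-SVP, in electronic energy in the gas phase, raises the barrier, counted from the separated molecules, by 5.7 kcal/mol. In the same way, going from B3LYP-D3(BJ)/def2-SVP to ωB97X-D/def2-SVP//B3LYP-D3(BJ)/def2-SVP, in electronic energy in the gas phase, raises the barrier, counted from the separated molecules, by 3.6 kcal/mol.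

Where does the step lead? The path ends with a reaction energy that comes to -57.3 kcal/mol between the minima at the two ends of the path, in electronic energy at ωB97M-V/def2-TZVP//B3LYP-D3(BJ)/def2-SVP in the gas phase. The level of the geometries has a reaction energy that comes to -50.8 kcal/mol between the minima at the two ends of the path, in electronic energy at B3LYP-D3(BJ)/def2-SVP in the gas phase. Beside these stands a reaction energy that comes to -62.3 kcal/mol between the separate, relaxed molecules of the two sides, in electronic energy at ωB97M-V/def2-TZVP//B3LYP-D3(BJ)/def2-SVP in the gas phase. The blind forecast of -52.0 kcal/mol for the reaction energy in electronic energy between the separate, relaxed molecules of the two sides at ωB97M-V/def2-TZVP//B3LYP-D3(BJ)/def2-SVP in the gas phase came out 10.3 kcal/mol too high.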